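Bonds to make and break, in `Fc1cc(F)cc([C:7]([CH2:1][O:8][CH:6]=[CH2:9])=[CH2:2])c1>>Fc1cc(F)cc([C:7](=[CH2:1])[CH2:2][CH2:9][CH:6]=[O:8])c1`: C9-C2 forms and O8-C1 breaks. The step drawn here, read from left to right, is a Claisen-type [3,3]-sigmatropic rearrangement of an allyl vinyl or allyl aryl ether, sulfide or amine.

The reactant is an open-chain ether whose one ring is the aryl ring. O8 links two carbon fragments. On one side stands the vinyl group, C6 double-bonded to C9, where C6 carries one hydrogen and the terminal C9 carries two. On the other side stands the methylene C1, bonded to C7. C7 has no hydrogen: it bears C1, the aryl ring and a double bond to the terminal methylene C2. The aryl ring is a phenyl ring with two fluorines, both meta to the bond to C7. That ring on C7 is the one substituent at the reacting atoms: C1, C2, C6 and C9 carry hydrogens alone, and O8 has just its two carbons.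

C6-O8 rises to a double bond, and C1-C7 rises to a double bond. C9-C6 drops to a single bond, and C7-C2 drops to a single bond. At the saddle point the reacting atoms C1, C2, C6, C7, O8 and C9 form a ring of six atoms, a chair.

The product is an open-chain aldehyde. C6 now bears its hydrogen and the carbonyl oxygen O8, the new C9-C2 bond makes a two-carbon methylene link from C6 to C7, and C7 bears the aryl ring and the new terminal methylene C1.

The geometries come from B3LYP-D3(BJ)/def2-SVP; the barriers, electronic energies in the gas phase, count from the reactant at its lowest located minimum. The barrier of this step: 32.5 kcal/mol at M06-2X/def2-TZVP; 32.0 kcal/mol at ωB97M-V/def2-TZVP; the move, -0.5 kcal/mol. Among the 2,091 steps of its class computed alike the median move is -1.1 kcal/mol; between -1.6 kcal/mol and -0.2 kcal/mol lie eight of ten: this step lies inside that span. What to allow for on a next step of this class computed alike: 0.9 kcal/mol around the barrier at M06-2X/def2-TZVP with the class's median added, as in eight of ten or more of these steps. Held against this step: the sum, 31.4 kcal/mol, lies 0.6 kcal/mol from the barrier at ωB97M-V/def2-TZVP, 32.0 kcal/mol: inside the allowance.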